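Student: How close can somebody come to this transition state who has only the drawn structures to go on?

Let us begin with what the forecaster could see. It had the two drawn reactants and the drawn product, the list of bonds that change, the level of theory and the medium. It had no energy, no length and no bond order from the calculation. The whole reaction reads `COC(=O)[C:4](C#N)=[N+:3]=[N-:1].CCO[C:6]#[CH:2]>>CCO[C:6]1=[CH:2][N:1]=[N:3][C@:4]1(C#N)C(=O)OC`. To name the two molecules: partner A is `COC(=O)[C:4](C#N)=[N+:3]=[N-:1]`, which bears N1, N3 and C4, and partner B is `[CH:2]#[C:6]OCC`, which bears C2 and C6.

The drawing already tells the outline. C4 carries a cyano group and a methyl ester group, and it is joined to N3, which is joined to the terminal N1. In partner B the ethoxy oxygen stands on C6, and C2 bears the hydrogen. C4-C6 forms and N1-C2 forms. The product is a ring of five atoms in which C4 has four single bonds.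

From there the forecaster reasoned as follows. It thought, mistakenly, that the cyano and ester groups would make C4 the electrophilic end of partner A and would leave N1 weakly nucleophilic; in a diazo compound the carbon is the nucleophilic end and the terminal nitrogen the electrophilic one. It thought that the ethoxy oxygen would push its lone pair into the triple bond, so that C2 would be the nucleophilic carbon and C6 the electrophilic one. From its mistaken picture of partner A, the forecaster concluded that the required orientation would pair like with like, so the orbital matching should be poor. It therefore expected a barrier above that of the orientation it took to be matched. It also expected an entropic cost for joining two molecules, which should push the free-energy barrier upward. On the lengths, the forecaster assumed that the dipole carbon would carry the largest frontier coefficient, so it expected the carbon-carbon bond to be the more advanced of the two. The forecaster argued that ring closure should be strongly exergonic and the forming bonds should still be long, so the saddle point should come early on the path.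

Now to the computed geometry, where the reacting atoms form a ring of five atoms. The optimised saddle point has C4-C6 measuring 2.29 Å at the transition state. On this carbon-carbon distance, the forecast of 2.22 Å for C4-C6 was 0.07 Å too short, which counts as a hit. The other new contact appears as N1-C2 measuring 2.14 Å. The forecast of 2.45 Å for N1-C2 was 0.31 Å too long.

Next comes the question of how far the two bonds have come, and one convention is needed for it: by bond order is meant the Wiberg bond order in the IAO basis, at B3LYP-D3(BJ)/def2-SVP. In the calculation, C4-C6 stands at 26% of its change in bond order at the transition state, and N1-C2 stands at 29% of its change in bond order. As for the place of the saddle point on the path, the blind forecast that the transition state would be early holds: this is an early transition state.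

The height remains. A word on the bookkeeping: barriers are counted from the separated molecules; unless something else is named they are given in free energy (low modes after Grimme, 1 M), in the gas phase, at ωB97M-V/def2-TZVP//B3LYP-D3(BJ)/def2-SVP. The climb comes out as a barrier in free energy (low modes after Grimme, 1 M) above the separated molecules at ωB97M-V/def2-TZVP//B3LYP-D3(BJ)/def2-SVP in the gas phase that comes to 33.0 kcal/mol. Against that number, the blind forecast of 27.0 kcal/mol for the barrier in free energy (low modes after Grimme, 1 M) above the separated molecules at ωB97M-V/def2-TZVP//B3LYP-D3(BJ)/def2-SVP in the gas phase was 6.0 kcal/mol too low.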